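`C[Si](C)(C)[C:4](=[CH2:1])/[CH:6]=[CH:9]\[CH:3]=[CH:10]/[CH3:2]>>C[Si](C)(C)/[C:4]([CH3:1])=[CH:6]/[CH:9]=[CH:3]\[CH:10]=[CH2:2]`

`Cl[C:4](=[CH2:1])/[CH:6]=[CH:9]\[CH:3]=[CH:10]/[CH3:2]>>Cl/[C:4]([CH3:1])=[CH:6]/[CH:9]=[CH:3]\[CH:10]=[CH2:2]`

Taken from left to right as drawn, the one reaction is a [1,7]-sigmatropic hydrogen shift and so is the other.

The trimethylsilyl member and the chloro member share one open chain of seven carbons, in the sequence C1, C4, C6, C9, C3, C10, C2, and the same bonds change in both. On the left-hand side of each reaction, three carbon-carbon double bonds alternate with single bonds along this chain; C1 is a methylene end, and C2 is a methyl end that carries H2. On the right-hand side, C1 is the methyl end, carrying the former H2, and C2 is the methylene end. The C1-H2 bond forms and the C2-H2 bond breaks. C4-C1, C9-C6 and C10-C3 each drop to a single bond, while C6-C4, C3-C9 and C2-C10 each rise to a double bond. The one group that is changed stands on C4: a trimethylsilyl group in the trimethylsilyl member, a chlorine atom in the chloro member. C4 is itself an atom whose bonds change, and it is bonded directly to C1. Four carbons, C6, C9, C3 and C10, separate it from C2. On the left-hand side the group sits on the double bond at the methylene end C1; on the right-hand side it sits on a double bond beside the methyl end C1.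

A difference of 1.0 kcal/mol or less is too close to call; above that, the lower reaction energy is the more negative or less positive one; either member's reaction energy is a difference between the reactant and the product, each at its lowest located minimum: right-hand side less left-hand side; the structures of reactants and products were optimised once, at B3LYP-D3(BJ)/def2-SVP, and both levels use them; the reaction energies compared are electronic ones, for the gas phase.

At B3LYP-D3(BJ)/def2-SVP the reaction energy of the trimethylsilyl member is -3.1 kcal/mol and that of the chloro member -4.3 kcal/mol; the two differ by 1.2 kcal/mol, with the chloro member the lower.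

At ωB97M-V/def2-TZVP, -1.8 kcal/mol is computed as the reaction energy of the trimethylsilyl member, -5.1 kcal/mol as that of the chloro member; the difference comes to 3.3 kcal/mol, and the lower value belongs to the chloro member.

The difference, the chloro member's reaction energy less the trimethylsilyl member's, is what a formal exchange would cost or give: the chloro member's reaction forwards together with the trimethylsilyl member's backwards.

From B3LYP-D3(BJ)/def2-SVP to ωB97M-V/def2-TZVP, +1.3 kcal/mol is the shift of the trimethylsilyl member's reaction energy and -0.8 kcal/mol that of the chloro member's: the difference goes from -1.2 kcal/mol to -3.3 kcal/mol, a change of 2.1 kcal/mol.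

From 66 reactions of this class 164 pairs were formed and counted: signs aside, the median is 0.7 kcal/mol for a reaction energy's shift and 1.2 kcal/mol for a difference's change, and 2.3 kcal/mol bounds the change in eight pairs out of ten; 96 pairs can be ranked at B3LYP-D3(BJ)/def2-SVP, and at ωB97M-V/def2-TZVP the ranking is unchanged in 80, reversed in none and lost, as too close, in 16; this pair was itself counted.

If the pair is a new one of this class, take the difference as it stands at B3LYP-D3(BJ)/def2-SVP and use that value at ωB97M-V/def2-TZVP: eight pairs out of ten stay within 2.3 kcal/mol; the lower member stays the lower in 80 of 96 pairs that can be ranked; in this class one reaction energy alone shifts no more than a difference changes: 0.7 kcal/mol against 1.2 kcal/mol in the median; whether either level is right in itself, these counts do not say.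

Held against that rule, this pair's difference changes by 2.1 kcal/mol, within the rule's 2.3 kcal/mol; at B3LYP-D3(BJ)/def2-SVP as at ωB97M-V/def2-TZVP, the lower reaction energy belongs to the chloro member.

How often such an estimate holds was counted on some computed cases of the class; for further cases it may hold less often.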